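The ring of atoms in which the bonds change can be read off the reaction as drawn: `CS(=O)(=O)[C:4]([CH:9]=[CH2:5])=[CH2:1].C1COC([CH:7]=[O:6])O1>>CS(=O)(=O)[C:4]1=[CH:9][CH2:5][C@H:7](C2OCCO2)[O:6][CH2:1]1`. It holds six atoms: C1, C4, C9 and C5 from `[CH2:5]=[CH:9][C:4](=[CH2:1])S(C)(=O)=O`, and C7 and O6 from `[O:6]=[CH:7]C1OCCO1`. Two new bonds close the ring, C5-C7 and C1-O6. C7-O6 drops to a single bond, C4-C1 drops to a single bond and C5-C9 drops to a single bond, while C9-C4 rises to a double bond. The methylsulfonyl group stays on C4, and the dioxolane ring stays on C7.

The step drawn here, read from left to right, is a hetero-Diels-Alder reaction of a diene with a heterodienophile.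

How high is the barrier of this step, and is it one number or several? To which kind of energy does a quoted height belong, and from which zero is it counted?

What follows is electronic energy at ωB97M-V/def2-TZVP on geometries from B3LYP-D3(BJ)/def2-SVP in the gas phase, with each barrier counted from the separated molecules, wherever nothing else is named. The calculation arrives at a barrier of 15.8 kcal/mol in electronic energy above the separated molecules at ωB97M-V/def2-TZVP//B3LYP-D3(BJ)/def2-SVP in the gas phase.

What happens to this height as the kind of energy changes? With zero-point energy brought into the count, the step has a barrier of 18.0 kcal/mol in electronic energy with zero-point energy above the separated molecules at ωB97M-V/def2-TZVP//B3LYP-D3(BJ)/def2-SVP in the gas phase.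

The next kind is enthalpy. The enthalpy of activation is the heat content of the transition state minus that of the starting molecules, with zero-point and thermal energy included. This step carries a barrier of 17.1 kcal/mol in enthalpy above the separated molecules at ωB97M-V/def2-TZVP//B3LYP-D3(BJ)/def2-SVP in the gas phase.

And in free energy? The harmonic treatment places the step at a barrier of 31.7 kcal/mol in free energy (harmonic, 1 atm) above the separated molecules at ωB97M-V/def2-TZVP//B3LYP-D3(BJ)/def2-SVP in the gas phase.

Does the handling of the low modes matter? Grimme's treatment places it at a barrier of 32.5 kcal/mol in free energy (low modes after Grimme, 1 atm) above the separated molecules at ωB97M-V/def2-TZVP//B3LYP-D3(BJ)/def2-SVP in the gas phase.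

What does the standard state do? With the low modes handled in the same way, the other standard state gives a barrier of 30.6 kcal/mol in free energy (low modes after Grimme, 1 M) above the separated molecules at ωB97M-V/def2-TZVP//B3LYP-D3(BJ)/def2-SVP in the gas phase. The harmonic counterpart stands at a barrier of 29.8 kcal/mol in free energy (harmonic, 1 M) above the separated molecules at ωB97M-V/def2-TZVP//B3LYP-D3(BJ)/def2-SVP in the gas phase.

From where is all this counted? Up to here the zero has been the separated molecules. The two molecules also form a complex, the minimum at the reactant end of the path, and it serves as a zero of its own.

Counted from that complex, the step has a barrier of 20.9 kcal/mol in electronic energy above the complex of the two partners at ωB97M-V/def2-TZVP//B3LYP-D3(BJ)/def2-SVP in the gas phase. The same zero, in free energy, yields a barrier of 24.3 kcal/mol in free energy (low modes after Grimme, 1 M) above the complex of the two partners at ωB97M-V/def2-TZVP//B3LYP-D3(BJ)/def2-SVP in the gas phase.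

How far apart do the two zeros lie? Counted from the complex of the two partners the barrier in electronic energy at B3LYP-D3(BJ)/def2-SVP in the gas phase is 7.8 kcal/mol higher than counted from the separated molecules. One caution: in a basis of this size each partner borrows the other's basis functions once the two are close, which lowers the complex and the transition state by a few kcal/mol against the separated molecules (basis-set superposition).

Where does the step lead?

The path has a reaction energy of -23.3 kcal/mol in electronic energy between the minima at the two ends of the path at B3LYP-D3(BJ)/def2-SVP in the gas phase.

The path also has a reaction energy of -26.5 kcal/mol in electronic energy between the minima at the two ends of the path at ωB97M-V/def2-TZVP//B3LYP-D3(BJ)/def2-SVP in the gas phase.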